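The forecaster thought first of an intramolecular addition in which a nitrogen lone pair would have to reach across the molecule to an alkene carbon. The drawn structures allow that much to be read directly. In the reactant `[H]/N=[C:1](\[C:8](O)=[CH:3]/C)[NH:2]C` the nitrogen N2 carries a hydrogen and a methyl group and is bonded to C1, which also holds the imine nitrogen. C1 is joined to C8, the carbon that bears the hydroxyl group, and C8 is doubly bonded to C3, which carries a methyl group and a hydrogen. In the product `[H]/N=[C:1]1\[C-:8](O)[C@H:3](C)[N@H+:2]1C` the new bond N2-C3 closes a ring of four atoms, made of C1, C8, C3 and N2. No hydrogen changes place. As drawn, N2 ends with a formal positive charge and C8 with a formal negative one.

From these structures the forecaster reasoned that the lone pair of N2 would be shared with the imine unit and should therefore be a weak nucleophile. It reasoned that the hydroxyl and methyl groups would push electron density toward C3, so that the double bond should resist attack by nitrogen. The forecaster argued that charge would be created with no surroundings to steady it, and that the product should therefore lie high above the reactant. Closing so small a ring was expected to require bending both units away from their preferred shapes, which should add to the cost. On all four counts the forecaster expected a very high barrier. The forecaster inferred that a transition state on the way to such a product should look like that product, with a forming bond that would already be fairly short and with the charge separation expected to be largely developed.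

The calculation can now be set beside this reasoning, geometry before energy. At the saddle point the reacting atoms form the ring of four, and the calculation gives N2-C3 at 1.91 Å at the transition state, to be compared with N2-C3 at 1.53 Å at the product end of the path. The stationary point has a single imaginary frequency of 661i cm-1, and the path has a single stage. For the electronic description, the charges are IAO charges and the bond orders are of Wiberg's kind, in the IAO basis, at B3LYP-D3(BJ)/def2-SVP. The calculation finds N2-C3 with a bond order of 0.54 at the transition state, and N2-C3 has covered 60% of the way to its product bond order. The other ring bonds respond as well: the calculation gives C8-C3 with a bond order of 1.22, C1-C8 with a bond order of 1.27 and N2-C1 with a bond order of 0.88. The charges at the two ends of the new bond can be followed along the path. The calculation assigns N2 with a charge of -0.34 e at the reactant end of the path and C3 with a charge of -0.21 e. At the saddle point it gives N2 with a charge of -0.21 e at the transition state and C3 with a charge of 0.02 e.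

For the energies, the level is ωB97M-V/def2-TZVP//B3LYP-D3(BJ)/def2-SVP in the gas phase and the energies are given in electronic energy, unless something else is named; a barrier is counted from the minimum at the reactant end of the path. The calculation yields a barrier of 66.3 kcal/mol in electronic energy above the minimum at the reactant end of the path at ωB97M-V/def2-TZVP//B3LYP-D3(BJ)/def2-SVP in the gas phase. For the ring-closed product it gives a reaction energy of 47.5 kcal/mol in electronic energy between the minima at the two ends of the path at ωB97M-V/def2-TZVP//B3LYP-D3(BJ)/def2-SVP in the gas phase.

The guesses can then be taken one at a time. On the length of the forming bond, the blind forecast of 1.85 Å for N2-C3 at the transition state came out 0.06 Å too short, which counts as a hit. On the position of the saddle point along the path, the blind forecast that the transition state would be late does not hold: the transition state is central. On the height of the climb, the blind forecast of 45.0 kcal/mol for the barrier in electronic energy above the minimum at the reactant end of the path at ωB97M-V/def2-TZVP//B3LYP-D3(BJ)/def2-SVP in the gas phase came out 21.3 kcal/mol too low.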